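`CCC[C@@:9]1(C)[CH2:5][C:4](=O)[O:2]1>>CCC[C:9](C)=[CH2:5].O=[C:4]=[O:2]`

`C[C@@:9]1(c2ccc(Br)cc2)[CH2:5][C:4](=O)[O:2]1>>C[C:9](c1ccc(Br)cc1)=[CH2:5].O=[C:4]=[O:2]`

Taken from left to right as drawn, the one reaction is a loss of carbon dioxide from a beta-lactone ([2+2] cycloreversion to an alkene) and so is the other.

The propyl member and the 4-bromophenyl member have in common a four-membered lactone ring on the left-hand side and carbon dioxide on the right-hand side. The ring atoms of each left-hand molecule are O2, C4, C5 and C9: C4 is the carbonyl carbon, C5 a methylene carbon, and C9 the ring carbon that bears a methyl group and the group that varies, with O2 joining C9 to C4. On the right-hand side of each reaction stand two separate molecules: carbon dioxide, which holds C4 and O2, and an alkene, which holds C5 and C9 with C5 as its methylene end. In both reactions C5-C4 breaks and C9-O2 breaks. C5-C9 rises to a double bond, and O2-C4 rises to a double bond. The one group changed is the group on C9: a propyl group in the propyl member, a 4-bromophenyl group in the 4-bromophenyl member. On the left-hand side it is bonded to C9, a ring atom whose bonds change; on the right-hand side it is bonded to the same atom, now a carbon of the alkene double bond.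

The four numbers rest on the structures optimised in the gas phase; either member's reaction energy is a difference between the separate, relaxed molecules of the two sides: right-hand side less left-hand side; what is compared throughout is the electronic reaction energy at B3LYP-D3(BJ)/def2-SVP; two reaction energies within 1.0 kcal/mol of each other are too close to call; otherwise the more negative one is named as the lower. For the reaction energy in the gas phase the calculation returns -6.1 kcal/mol for the propyl member and -8.7 kcal/mol for the 4-bromophenyl member, so that the 4-bromophenyl member lies 2.6 kcal/mol lower. Taken in a conductor-like polarizable continuum model of toluene, the reaction energy is -4.3 kcal/mol in the propyl member's case and -7.3 kcal/mol in the 4-bromophenyl member's; the two differ by 3.0 kcal/mol, with the 4-bromophenyl member the lower. The 4-bromophenyl member's reaction energy less the propyl member's equals the energy of an exchange on paper, in which the 4-bromophenyl member's reaction runs forwards and the propyl member's backwards. Putting the conductor-like model of toluene in place of the gas phase shifts the propyl member's reaction energy by +1.8 kcal/mol and the 4-bromophenyl member's by +1.4 kcal/mol; the difference reads -2.6 kcal/mol in the gas phase and -3.0 kcal/mol in the conductor-like model of toluene and so changes by 0.4 kcal/mol. In this class, where 196 pairs of 106 reactions are counted, a pair's difference changes by a median of 0.3 kcal/mol, against 1.4 kcal/mol for a reaction energy alone, both as sizes; in eight pairs out of ten the change is 0.5 kcal/mol or less; for the 140 pairs that can be ranked in the gas phase, the ranking in the conductor-like model of toluene is the same in 133, reversed in none and too close to call in 7; this pair was itself counted. If a further pair from the class is to be judged, carry the difference in the gas phase over unchanged; eight times out of ten the difference in the conductor-like model of toluene lies within 0.5 kcal/mol of that; the ranking is kept in 133 of 140 ranked pairs; for a single reaction energy the median shift is 1.4 kcal/mol, two times the difference's 0.3 kcal/mol or more; agreement between the two settings is counted; the accuracy of the continuum model is a separate matter. This pair's own difference changes by 0.4 kcal/mol between the two settings, within the rule's 0.5 kcal/mol; the 4-bromophenyl member stays the lower member, in the gas phase and in the conductor-like model of toluene.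

How often such an estimate holds was counted on some computed cases of the class; for further cases it may hold less often.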